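The bonds to be made and broken come straight from `COC[C@H:1]1[CH:6]=[CH:3][CH2:7][N:8]=[N:2]1>>COC/[CH:1]=[CH:6]/[CH:3]=[CH2:7].[N:8]#[N:2]`: C1-N2 breaks, C7-N8 breaks, and these are the only two links that tie the nitrogen pair to the carbon frame. No bond forms between atoms that were apart; each remaining change is a change of order between atoms that are already neighbours. C1-C6 rises to a double bond. C3-C7 rises to a double bond. C6-C3 drops to a single bond. N8-N2 rises to a triple bond.

The reactant `COC[C@H:1]1[CH:6]=[CH:3][CH2:7][N:8]=[N:2]1` is a six-membered ring of four carbons and two nitrogens. Going round it, C1 carries the methoxymethyl group and one hydrogen, and it is a stereocentre; it is bonded to N2 and to C6. C6 and C3 share the one carbon-carbon double bond of the ring. C7 is a methylene, bonded to C3 and to N8. N8 and N2 share the nitrogen-nitrogen double bond, and N2 closes the ring back to C1. So C1 and C7 are the two carbons that carry nitrogen, and each of them is bonded to one end of the carbon-carbon double bond. Every one of the six ring bonds of the reactant therefore changes in this step, four by order and two by breaking.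

Two fragments result. The nitrogen pair leaves as `[N:8]#[N:2]`, with N8 and N2 bonded only to each other. The four ring carbons stay in one open chain, the diene `COC/[CH:1]=[CH:6]/[CH:3]=[CH2:7]`, in the order C1, C6, C3, C7. C7 is now the terminal methylene, and the methoxymethyl group stands on C1, at the other end of the chain. C1 is no stereocentre in the diene: it carries one hydrogen and a double bond to C6, and that double bond is drawn trans. The oxygen of the methoxymethyl group and its methyl carbon carry no label, and none of their bonds changes.

How high is the barrier to this ring opening?

No structure was relaxed in a solvent: each number there rests on single points at the gas-phase geometries and is set against the gas phase; energies are electronic, at B3LYP-D3(BJ)/def2-SVP, the barrier counted from the minimum at the reactant end of the path; 0.5 kcal/mol or less counts as about the same. For this step the calculation gives a barrier of 8.4 kcal/mol in the gas phase. In acetonitrile the conductor-like model raises the barrier by 1.7 kcal/mol and SMD raises it by 2.2 kcal/mol. In toluene the conductor-like model raises the barrier by 0.9 kcal/mol and SMD raises it by 1.3 kcal/mol. Acetonitrile leaves the barrier 0.8 kcal/mol above where toluene leaves it, both in the conductor-like model. The charges are IAO charges. The labelled atoms are C1, C6, C3, C7, N8 and N2, the ring atoms of the reactant as drawn; at them C1-N2 breaks, C7-N8 breaks, C1-C6 rises to a double bond, C3-C7 rises to a double bond, C6-C3 drops to a single bond and N8-N2 rises to a triple bond. At the transition state the labelled atoms bear about as much charge, signs aside, as at the reactant end of the path. In every 100 steps computed alike whose labelled atoms bear about as much charge, signs aside, at the transition state, acetonitrile in the conductor-like model lowers the barrier in 51, raises it in 16 and leaves it about the same in 33: this step belongs to the 16 with the higher barrier; in SMD acetonitrile raises this step's barrier.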